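The forecaster thought at once of the dinitrogen coming off, and it expected a strongly exergonic step from the extreme stability of that molecule.

Notes on the structures. The reactant `CC(=O)c1ccc([C@@H:4]2[CH:2]=[CH:8][CH2:9][N:3]=[N:7]2)cc1` is a six-membered ring. An azo unit links N3 and N7, and C2 and C8 share the ring's alkene. C4 bears an aryl group with an acetyl substituent, and C9 is a methylene end. C4-N7 and C9-N3 break, C4-C2 and C8-C9 rise to double bonds, N3-N7 rises to a triple bond, and C2-C8 drops to a single bond. N3 and N7 leave as dinitrogen, with `C=C/C=C/c1ccc(C(C)=O)cc1` as the diene.

The step drawn here, read from left to right, is a retro-Diels-Alder loss of dinitrogen from a 3,6-dihydropyridazine to a diene.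

Back to the forecast. The forecaster reasoned that a step so exergonic should have a saddle point resembling the reactant. It concluded that the transition state would be early. The forecaster argued that the two breaking bonds should differ. It reasoned that the acetyl-bearing aryl group could delocalize partial radical or carbanionic character at C4 into the benzene ring and on to the carbonyl group. It thought that C9 could do nothing of the kind as a bare methylene. The forecaster expected C4-N7 to stretch further than C9-N3 at the saddle point. The forecaster judged the loss of dinitrogen from this ring to be facile. It expected the aryl group to lower the barrier further by stabilizing the C4 end.

Now the calculation, starting with energies. Barriers are counted from the minimum at the reactant end of the path; unless something else is named they are given in free energy (low modes after Grimme, 1 M), in the gas phase, at ωB97X-D/def2-TZVP//B3LYP-D3(BJ)/def2-SVP. Across the path the step carries a reaction energy in free energy (low modes after Grimme, 1 M) between the minima at the two ends of the path at ωB97X-D/def2-TZVP//B3LYP-D3(BJ)/def2-SVP in the gas phase that comes to -44.3 kcal/mol. The climb out of the reactant is a barrier in free energy (low modes after Grimme, 1 M) above the minimum at the reactant end of the path at ωB97X-D/def2-TZVP//B3LYP-D3(BJ)/def2-SVP in the gas phase that comes to 8.6 kcal/mol. The blind forecast of 27.0 kcal/mol for the barrier in free energy (low modes after Grimme, 1 M) above the minimum at the reactant end of the path at ωB97X-D/def2-TZVP//B3LYP-D3(BJ)/def2-SVP in the gas phase came out 18.4 kcal/mol too high.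

Geometry next. The ring starts with C4-N7 at 1.52 Å at the reactant end of the path and C9-N3 at 1.51 Å. The optimised saddle structure has C4-N7 at 1.92 Å at the transition state. The forecast of 2.20 Å for C4-N7 came out 0.28 Å too long. For the other breaking bond, the same structure has C9-N3 at 1.67 Å. The forecast of 2.00 Å for C9-N3 came out 0.33 Å too long.

Then the electrons, bond by bond. The bond orders are of Wiberg's kind, in the IAO basis and the charges are IAO charges, at B3LYP-D3(BJ)/def2-SVP. The two bonds to nitrogen show a C4-N7 bond order of 0.54 at the transition state and a C9-N3 bond order of 0.72. Along the carbon chain the computed structure has a C4-C2 bond order of 1.23, a C8-C9 bond order of 1.19 and a C2-C8 bond order of 1.65. The departing nitrogen pair has an N3-N7 bond order of 2.30. Converting to progress, C4-N7 stands at 42% of its change in bond order, and C9-N3 stands at 24% of its change in bond order. The two breaking bonds have made 33% of their change in bond order on average, and the step has a synchronicity of 0.73 at the transition state. Along the path the bonds change in one stage. On where the saddle point sits, the blind forecast that the transition state would be early holds: the saddle point is early.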